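`CCOC(=O)/[CH:3]=[CH:8]/[CH2:4][S@@:5](C)=[O:1]`

Five atoms, C3, C8, C4, S5 and O1, make up the ring in which the bonds change in `CCOC(=O)/[CH:3]=[CH:8]/[CH2:4][S@@:5](C)=[O:1]>>CCOC(=O)[C@@H:3]([CH:8]=[CH2:4])[O:1][S:5]C`. The reactant is an ethyl ester: the ester carbonyl carbon is attached to C3, C3 carries a double bond to C8 drawn with (E) geometry, and C8 is joined to the methylene carbon C4. C4 is bonded to the sulfoxide sulfur S5, which carries a methyl group and a double bond to O1 and is a stereocentre as drawn. The new bond C3-O1 forms and C4-S5 breaks. C3-C8 drops to a single bond, C8-C4 rises to a double bond, and S5-O1 drops to a single bond. The transition state is s-cis: the non-reacting carbonyl group on C3 has its oxygen on the same side of its bond to C3 as the double bond C3-C8. The product is a sulfenate ester, with its stereocentre now at C3, which bears O1, the ester group, a hydrogen and a vinyl group ending in the methylene carbon C4; S5 now bears O1 and the methyl group. A card (a summary in numbers, counted over reactions of one class) of this reaction's class rests on 32 reactions that we have computed ourselves; each is, as drawn, a [2,3]-sigmatropic rearrangement of an allylic sulfoxide or selenoxide (the Mislow-Evans type); they all start from an allyl methyl sulfoxide with a group on the middle carbon or an (E) group on the far end carbon of the allyl part, or a sulfoxide with an unsubstituted allyl group and a carbon group other than methyl on sulfur; each holds 11 to 15 non-hydrogen atoms in all. Measured from the minimum at the reactant end of the path, every barrier here is an electronic energy at ωB97M-V/def2-TZVP//B3LYP-D3(BJ)/def2-SVP in the gas phase. Eight of ten barriers of the card lie between 23.0 kcal/mol and 26.3 kcal/mol; the median is 24.4 kcal/mol. As an estimate for a member left out, the median of the others has a mean absolute error of 1.3 kcal/mol; for 81% of the members it lies within two kcal/mol. Estimated from the other members alone, this reaction's barrier is 24.3 kcal/mol. This reaction's calculated barrier is 26.6 kcal/mol. Among the card's barriers this one lies over the upper end of the span that holds eight of ten. 2.3 kcal/mol too low: so the estimate came out, a miss larger than the card's mean error of 1.3 kcal/mol. At the saddle point, C3-O1 spans 2.03 Å to 2.13 Å over the card's middle eight tenths, is estimated at 2.06 Å and calculated at 2.03 Å; C4-S5 spans 2.44 Å to 2.61 Å over the card's middle eight tenths, is estimated at 2.48 Å and calculated at 2.62 Å.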